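`[H]/[N:1]=[CH:6]\[C:3](=O)[CH:2](C)N`

The single change is the group on C2: a methyl group in `[H]/[N:1]=[CH:6]\[C:3](=O)[CH:2](C)N`, a hydrogen in `[H]/[N:1]=[CH:6]\[C:3](=O)[CH2:2]N`. Everything else in the two reactants is drawn alike, an imine carbon C6 bonded to the carbonyl carbon C3, which in turn carries C2 with its amino group. The labelled reaction of the methyl member is `[H]/[N:1]=[CH:6]\[C:3](=O)[CH:2](C)N>>C[CH:2](N)[CH:6]1[NH:1][C:3]1=O`. Reading reactant against product, C2-C3 breaks, C2-C6 forms and C3-N1 forms, and the product holds a three-membered ring of C6, N1 and C3 with C2 now attached to C6. The varied group therefore sits directly on an atom that gives up one bond and takes on another. At the transition state the reacting atoms form a ring of four atoms in both members.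

What does the extra carbon on the shifting atom do to the barrier? How long are the two bonds of C2 at the saddle point, and is the ring-closing bond touched at all? For the energies, the level is B3LYP-D3/TZVP in the gas phase and the energies are given in electronic energy, unless something else is named; a barrier is counted from the reactant as the data set optimised it on its own. The energies are the RGD1 data set's own, at B3LYP-D3/TZVP; the set assigned each saddle point to its reaction with a trained classifier and reports no path followed from any of them at a DFT level; bond orders and charges are ours, at B3LYP-D3(BJ)/def2-SVP on the data set's geometries. On the barrier, the computed result is that going from the hydrogen member to the methyl member lowers the barrier in electronic energy at B3LYP-D3/TZVP in the gas phase (above the reactant as the data set optimised it on its own) by 2.3 kcal/mol, from 64.5 kcal/mol to 62.2 kcal/mol.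

The group stands on C2. The bond to ask about next is C2-C3, the one that C2 gives up. In the optimised saddle points, C2-C3 at the transition state of the hydrogen member, 2.34 Å, is shorter than that bond at the transition state of the methyl member, 2.44 Å. Then comes the bond that C2 takes on: C2-C6 at the transition state of the methyl member, 2.19 Å, is longer than that bond at the transition state of the hydrogen member, 2.11 Å.

How far has each bond changed in each picture? For this, the bond orders are of Wiberg's kind, in the IAO basis, at B3LYP-D3(BJ)/def2-SVP on the data set's geometries. For the methyl member, C2-C3 is further along than C2-C6 at the transition state of the methyl member, and at the transition state of the methyl member, C2-C3 is further along than C3-N1. For the hydrogen member, at the transition state of the hydrogen member, C2-C6 is less advanced than C2-C3, and C2-C3 is further along than C3-N1 at the transition state of the hydrogen member. Setting the remaining quantities side by side, the two members are about the same in the C3-N1 distance, the share of its change in bond order that C2-C6 has made, the share of its change in bond order that C3-N1 has made and the share of its change in bond order that C2-C3 has made, all at the transition state. As to position, the transition state is central in both members.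

The product side comes next, where the lactam ring is closed and C2 is bonded to C6: the reaction energy in electronic energy at B3LYP-D3/TZVP in the gas phase (between the molecules of the two sides, each as the data set optimised it on its own) for the methyl member, 18.2 kcal/mol, is lower than that for the hydrogen member, 19.4 kcal/mol.

Which distance at the transition state goes with the barrier in this pair? In this pair the lower barrier in electronic energy at B3LYP-D3/TZVP in the gas phase goes with the longer C2-C3 distance at the transition state.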